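`[Cl:4][C:2][Cl:9].CC(C)C(C)(C)[C:1]#[CH:8]`

Two chlorine atoms, Cl4 and Cl9, sit on C2; next to the triple bond, C1 carries a quaternary carbon with two methyl groups and an isopropyl group, and C8 carries one hydrogen: `[Cl:4][C:2][Cl:9].CC(C)C(C)(C)[C:1]#[CH:8]>>CC(C)C(C)(C)[C:1]1=[CH:8][C@:2]1([Cl:4])[Cl:9]`. The step drawn here, read from left to right, is an addition of a singlet carbene to an alkyne (a cyclopropene forms).

The left side holds two separate molecules. One is dichlorocarbene, where C2 has bonds to its two chlorines and to nothing else. The other is a terminal alkyne, with C8 at the open end of the chain and C1 as the inner carbon of the triple bond. The right side holds one molecule with a three-membered ring, and every atom of the left side is found in it. Two bonds are new: C2-C8 forms and C2-C1 forms. No bond breaks in the drawing. The triple bond C8-C1 drops to a double bond. C2 goes from two bonds on the left to four on the right, and it is now a saturated carbon holding both chlorines. The two ends of the old triple bond are unlike, so the two new bonds from C2 reach different carbons: one bears hydrogen, the other the quaternary carbon.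

The level is B3LYP-D3(BJ)/def2-SVP in the gas phase, for geometries and harmonic frequencies too; in this class two molecules become one; both reaction energies are differences between the separate, relaxed molecules of the two sides, product side less reactant side; each species counts as an ideal gas at 1 atm, 298.15 K. In electronic energy the reaction energy is -75.5 kcal/mol, in free energy -59.1 kcal/mol: this step's correction comes to +16.4 kcal/mol. The entropy term alone comes to +13.4 kcal/mol: the product is one molecule where two moved and turned freely, and that motion is now vibration; beside the entropy term stands +3.0 kcal/mol of zero-point energy and thermal enthalpy. Over 22,021 computed steps of every class in which two molecules become one (up to 28 non-hydrogen atoms), the median of the corrections is +18.1 kcal/mol and four in five fall between +16.1 kcal/mol and +19.7 kcal/mol; so a step of no known class is estimated by its electronic reaction energy plus 18.1 kcal/mol, with 2.0 kcal/mol as the margin. That margin comes from the classes counted, most of them cycloadditions, and does not hold for every class: many steps that join two molecules add only about 15 kcal/mol. +16.0 kcal/mol is the median correction of 239 counted steps of this one class; four in five of them lie from +15.2 kcal/mol to +16.9 kcal/mol; this step lies inside that range. For a further step of the class: add 16.0 kcal/mol to its electronic reaction energy to obtain the one in free energy; margin 0.9 kcal/mol, that range's farthest reach from its median; it is the correction's spread that the margin measures: how accurate the reaction energy is at this level is another matter. For this step the count of molecules alone leads to -57.4 kcal/mol, the calculation to -59.1 kcal/mol: a gap of 1.7 kcal/mol, inside the count's margin of 2.0 kcal/mol. With the class's median instead, -75.5 kcal/mol plus 16.0 kcal/mol makes -59.5 kcal/mol, 0.4 kcal/mol away from the computed -59.1 kcal/mol, inside the class's margin of 0.9 kcal/mol; the nearer estimate is the class's. For steps of this kind the more reliable ωB97M-V/def2-TZVP puts the electronic reaction energy about 6 kcal/mol higher than B3LYP-D3(BJ)/def2-SVP does, which would make it about -70 kcal/mol for this step.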